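What does the transition state of this step look like, and how high is its barrier: `[CH:8]#[N+:3][CH2-:4].C[C:6]#[C:9]c1ccc(C#N)cc1>>C[C:6]1=[C:9](c2ccc(C#N)cc2)[CH:8]=[N:3][CH2:4]1`?

The forecaster thought of a dipole with two unlike ends on seeing these structures: it took C4 for the strongly nucleophilic end and C8 for the electrophilic one, which is probably mistaken, since in a simple nitrile ylide the nitrile carbon, here C8, is usually the more nucleophilic end. As drawn, from left to right, this step is a 1,3-dipolar cycloaddition of a nitrile ylide to an alkyne. Partner A is `[CH:8]#[N+:3][CH2-:4]`, which bears N3, C4 and C8, and partner B is `C[C:6]#[C:9]c1ccc(C#N)cc1`, which bears C6 and C9. In the drawing, C6 carries a methyl group and C9 carries the para-cyanophenyl ring. The bonds C8-C9 and C4-C6 form. The new ring of the product has five atoms.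

Now follow the forecast from there. The forecaster reasoned that the cyano group would pull electron density out of the triple bond. It reasoned that the filled orbital of partner A should then steer the reaction through the attack of C4. The forecaster argued that C4 attacking C6 would leave negative charge on C9, where the ring could spread it out. It expected an uneven transition state with C4-C6 the shorter forming bond and C8-C9 trailing because it had taken C8 for the less nucleophilic end. The forecaster judged that a small gap between the filled orbital of partner A and the empty orbital of partner B would give a low barrier. The forecaster concluded that forming bonds still long at the transition state should mean an early transition state.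

Now to the calculation, one question at a time. Does the path pause anywhere on the way to the ring? The path has a single stage, and its saddle point has a single imaginary frequency of 389i cm-1.

Look at the forming bonds there, one at a time. The optimised structure has C4-C6 at 2.36 Å at the transition state. The forecast of 2.22 Å for C4-C6 came out 0.14 Å too short, which counts as a hit. The other new bond appears as C8-C9 at 2.52 Å. The forecast of 2.90 Å for C8-C9 came out 0.38 Å too long. Watch the motion over the saddle point: of the stretching of the two forming bonds in the imaginary mode, C4-C6 makes up 66%. In the finished ring the calculation shows C4-C6 at 1.51 Å at the product end of the path and C8-C9 at 1.48 Å.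

A word on two terms before going on. Charges are IAO charges and bond orders are Wiberg bond orders in the IAO basis, at B3LYP-D3(BJ)/def2-SVP. In those terms the saddle point shows a bond order of 0.24 for C4-C6 at the transition state and a bond order of 0.17 for C8-C9. Beside them stand a bond order of 2.50 for C9-C6 and a bond order of 1.44 for N3-C4. Expressed as progress, C4-C6 has made 24% of its change in bond order, and C8-C9 has made 16% of its change in bond order. The two forming bonds have made 20% of their change in bond order on average. Now the look of the saddle point as a whole. The blind forecast that the transition state would be early holds: this is an early transition state.

Electrons move over the same stretch of path. Partner A has given up 0.13 e of charge at the transition state, and partner B has taken up 0.13 e of charge at the transition state. Atom by atom, the path takes in a charge of -0.21 e on C8 at the reactant end of the path and then a charge of -0.10 e on C8 at the transition state. At the other end of partner A stand a charge of -0.28 e on C4 at the reactant end of the path and a charge of -0.23 e on C4 at the transition state. The orbitals of the separate partners give one more comparison. The HOMO of partner A at -5.8 eV at B3LYP-D3(BJ)/def2-SVP stands beside the LUMO of partner B at -2.0 eV at B3LYP-D3(BJ)/def2-SVP. The gap from the HOMO of partner B to the LUMO of partner A at B3LYP-D3(BJ)/def2-SVP, 6.3 eV, is larger than the gap from the HOMO of partner A to the LUMO of partner B at B3LYP-D3(BJ)/def2-SVP, 3.8 eV.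

That leaves the energies. The level is ωB97M-V/def2-TZVP//B3LYP-D3(BJ)/def2-SVP in the gas phase and the energies are given in electronic energy, unless something else is named; a barrier is counted from the complex of the two partners. The step as a whole comes with a reaction energy in electronic energy between the minima at the two ends of the path at ωB97M-V/def2-TZVP//B3LYP-D3(BJ)/def2-SVP in the gas phase that comes to -89.0 kcal/mol. For the climb to the saddle point the calculation gives a barrier in electronic energy above the complex of the two partners at ωB97M-V/def2-TZVP//B3LYP-D3(BJ)/def2-SVP in the gas phase that comes to 14.8 kcal/mol. The blind forecast of 7.0 kcal/mol for the barrier in electronic energy above the complex of the two partners at ωB97M-V/def2-TZVP//B3LYP-D3(BJ)/def2-SVP in the gas phase came out 7.8 kcal/mol too low.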